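`CC(C)C/[N:5]=[CH:7]/[CH:9]=[N+:8]=[N-:4]`

How high is the barrier for this ring closure, and which number do I quote?

Start with the drawing. N5 carries the isobutyl group and is doubly bonded to C7, C7 is joined to C9, and C9 bears the diazo group, with N8 inside and N4 at its end: `CC(C)C/[N:5]=[CH:7]/[CH:9]=[N+:8]=[N-:4]>>CC(C)C[n:5]1[cH:7][cH:9][n:8][n:4]1`. The new bond N5-N4 forms. The product holds a ring of five atoms.

As drawn, from left to right, this step is a ring closure of an alpha-diazoimine to a 1,2,3-triazole.

From the structures alone, a forecaster reasoned that the lowest minimum would be an extended conformer. It expected a rotation cost to be folded into the barrier. The forecaster judged that N5 would be nucleophilic and that N4 would carry negative charge density. A small electronic cost should then stand on top of the rotation, and the isobutyl group should do little to the closure. The forecaster expected the step to run downhill. It reasoned that a high-energy diazo group would give way to an aromatic triazole with a new sigma bond. The forecaster judged the lost conjugation to be a minor debit.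

Now to your question, and a convention comes before any number: unless something else is named, an energy here is an electronic energy at ωB97M-V/def2-TZVP on geometries from B3LYP-D3(BJ)/def2-SVP in the gas phase, and a barrier is counted from the reactant at its lowest located minimum. On that footing, the calculation arrives at a barrier of 9.3 kcal/mol in electronic energy above the reactant at its lowest located minimum at ωB97M-V/def2-TZVP//B3LYP-D3(BJ)/def2-SVP in the gas phase.

The blind forecast of 13.0 kcal/mol for the barrier in electronic energy above the reactant at its lowest located minimum at ωB97M-V/def2-TZVP//B3LYP-D3(BJ)/def2-SVP in the gas phase was 3.7 kcal/mol too high.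

Next, take the kinds of energy in turn, starting from that bare electronic value. Zero-point energy is the vibrational energy that a molecule keeps even in its lowest state. With that term in place, the step shows a barrier of 9.4 kcal/mol in electronic energy with zero-point energy above the reactant at its lowest located minimum at ωB97M-V/def2-TZVP//B3LYP-D3(BJ)/def2-SVP in the gas phase. Enthalpy comes next, where the calculation has a barrier of 8.7 kcal/mol in enthalpy above the reactant at its lowest located minimum at ωB97M-V/def2-TZVP//B3LYP-D3(BJ)/def2-SVP in the gas phase. Free energy is the following kind, with a barrier of 10.1 kcal/mol in free energy (harmonic, 1 atm) above the reactant at its lowest located minimum at ωB97M-V/def2-TZVP//B3LYP-D3(BJ)/def2-SVP in the gas phase. Going from electronic energy to free energy (harmonic, 1 atm) at B3LYP-D3(BJ)/def2-SVP in the gas phase moves the barrier, counted from the reactant at its lowest located minimum, by 0.8 kcal/mol, which counts as about the same. Treating the low modes separately yields a barrier of 10.0 kcal/mol in free energy (low modes after Grimme, 1 atm) above the reactant at its lowest located minimum at ωB97M-V/def2-TZVP//B3LYP-D3(BJ)/def2-SVP in the gas phase. A change of standard state brings a barrier of 10.1 kcal/mol in free energy (harmonic, 1 M) above the reactant at its lowest located minimum at ωB97M-V/def2-TZVP//B3LYP-D3(BJ)/def2-SVP in the gas phase. Both changes at once give a barrier of 10.0 kcal/mol in free energy (low modes after Grimme, 1 M) above the reactant at its lowest located minimum at ωB97M-V/def2-TZVP//B3LYP-D3(BJ)/def2-SVP in the gas phase.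

You can also ask where the count begins. Another starting point deserves a look, and from it the step has a barrier of 9.3 kcal/mol in electronic energy above the minimum at the reactant end of the path at ωB97M-V/def2-TZVP//B3LYP-D3(BJ)/def2-SVP in the gas phase.

Last, consider where the step leads. The closure has a reaction energy of -27.5 kcal/mol in electronic energy between the minima at the two ends of the path at ωB97M-V/def2-TZVP//B3LYP-D3(BJ)/def2-SVP in the gas phase. It also has a reaction energy of -22.9 kcal/mol in electronic energy between the minima at the two ends of the path at B3LYP-D3(BJ)/def2-SVP in the gas phase. The step shows a reaction energy of -27.5 kcal/mol in electronic energy between the separate, relaxed molecules of the two sides at ωB97M-V/def2-TZVP//B3LYP-D3(BJ)/def2-SVP in the gas phase.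

The blind forecast of -35.0 kcal/mol for the reaction energy in electronic energy between the separate, relaxed molecules of the two sides at ωB97M-V/def2-TZVP//B3LYP-D3(BJ)/def2-SVP in the gas phase was 7.5 kcal/mol too low.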